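Groups first, straight from the drawing: `CC(=O)/[CH:3]=[N+:8](\C)[CH2-:7].C[C:4]#[C:1]C(F)F>>CC(=O)[C@H:3]1[N:8](C)[CH2:7][C:4](C)=[C:1]1C(F)F`. C3 carries an acetyl group and one hydrogen and is drawn double-bonded to N8. N8 carries a methyl group and the formal plus charge. Its other neighbour, C7, is a methylene end with the formal minus charge. In the other partner, C4 and C1 are the two carbons of the triple bond: C4 carries a methyl group, C1 a difluoromethyl group.

As drawn, from left to right, this step is a 1,3-dipolar cycloaddition of an azomethine ylide to an alkyne.

Two bonds form, C3-C1 and C7-C4. C3 and C7 are the two ends of the three-atom chain through N8, and C1 and C4 are neighbours, so a ring closes. The product as drawn holds a five-membered ring with one nitrogen in it. C3-N8 goes from a double to a single bond; C1-C4 is drawn triple on the left and double on the right, and the difluoromethyl and methyl groups stay where they were, now on that ring double bond. The acetyl group stays on C3, and the methyl group stays on N8.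

Now the energies. Unless something else is named, barriers are counted from the complex of the two partners and given in electronic energy, in the gas phase, at B3LYP-D3(BJ)/def2-SVP. Also, by bond order is meant the Wiberg bond order in the IAO basis, by charge the IAO charge.

Where do C3-C1 and C7-C4 stand on the climb, and what is the energy there? The point at 25% of the stretch of the path in which the bonds change has an electronic energy at B3LYP-D3(BJ)/def2-SVP in the gas phase of 8.5 kcal/mol above the complex of the two partners, with 2.61 Å for C3-C1 (bond order 0.13), 2.46 Å for C7-C4 (0.17).

Where does the transition state lie? The transition state lies at 34% of the stretch of the path in which the bonds change. How high is it? It sits at a 9.1 kcal/mol barrier at B3LYP-D3(BJ)/def2-SVP in the gas phase, in electronic energy, above the complex of the two partners, with a 9.8 kcal/mol barrier at ωB97M-V/def2-TZVP//B3LYP-D3(BJ)/def2-SVP in the gas phase, in electronic energy, above the complex of the two partners beside it. The transition state is s-cis: the non-reacting carbonyl group on C3 has its oxygen on the same side of its bond to C3 as the double bond C3-N8.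

And how far have the forming bonds come there? Early or late is judged here by the bond orders: on average the two forming bonds have come 23% of their way at the transition state (early under 40%, late over 60%), which makes it early; the place on the way, in per cent of the stretch, is a second measure. Along the path the bonds change in one stage.

What do C3-C1 and C7-C4 show beyond the transition state? The point at 77% of the stretch of the path in which the bonds change has an electronic energy at B3LYP-D3(BJ)/def2-SVP in the gas phase of 19.0 kcal/mol below the complex of the two partners, with 2.02 Å for C3-C1 (bond order 0.68), 1.62 Å for C7-C4 (0.90). The path goes on beyond the point at 77% of that stretch: the energy there is still 38.5 kcal/mol above the minimum at the product end of the path. The step as a whole comes with a reaction energy of -57.5 kcal/mol at B3LYP-D3(BJ)/def2-SVP in the gas phase, in electronic energy, between the minima at the two ends of the path.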